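What the forecaster could see in this case was limited to the drawn structures, the bonds that change, the level and the medium; no energy, length, bond order or charge from the calculation reached it. The reaction as drawn is `C[N:3](C)[CH2:1][CH2:9][C:7](=O)O>>[CH2:9]=[CH2:1].C[N:3](C)[C:7](=O)O`. In the reactant, N3 carries two methyl groups and is joined to C1, C1 is joined to C9, and C9 is joined to C7, the carbon of the carboxylic acid group. The products are `[CH2:9]=[CH2:1]` and `C[N:3](C)[C:7](=O)O`. N3-C7 forms, C9-C7 and C1-N3 break, and C1-C9 rises to a double bond. At the transition state the reacting atoms form a ring of four atoms.

The forecaster reasoned that this four-centre exchange of sigma bonds would be thermally forbidden. It expected the nitrogen lone pair to lean toward C7, and that donation should soften the forbidden character only in part. From these two considerations the forecaster inferred a figure for the barrier. The forecaster assumed that the breaking bond to nitrogen would be stretched by a customary amount. It reasoned that the forming N3-C7 bond would still fall short of a full bond. It concluded that both changes would be about equally complete, and that the transition state would be central between reactant and product.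

The energies are the first matter for the calculation. What follows is electronic energy at ωB97M-V/def2-TZVP on geometries from B3LYP-D3(BJ)/def2-SVP in the gas phase wherever nothing else is named, with each barrier counted from the minimum at the reactant end of the path. The step as a whole carries a reaction energy in electronic energy between the minima at the two ends of the path at ωB97M-V/def2-TZVP//B3LYP-D3(BJ)/def2-SVP in the gas phase that comes to 9.3 kcal/mol. The climb to the saddle point can be compared across three methods. With the saddle point and the minima on both sides kept as optimised at B3LYP-D3(BJ)/def2-SVP, the barrier in electronic energy above the minimum at the reactant end of the path in the gas phase comes to 67.0 kcal/mol at B3LYP-D3(BJ)/def2-SVP, 69.0 kcal/mol at M06-2X/def2-TZVP and 69.4 kcal/mol at ωB97M-V/def2-TZVP. The blind forecast of 70.0 kcal/mol for the barrier in electronic energy above the minimum at the reactant end of the path at ωB97M-V/def2-TZVP//B3LYP-D3(BJ)/def2-SVP in the gas phase came out 0.6 kcal/mol too high, which counts as a hit.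

The geometry comes next, beginning with the bond that forms. The optimised structures have N3-C7 measuring 1.36 Å at the product end of the path and N3-C7 measuring 1.55 Å at the transition state. The forecast of 1.95 Å for N3-C7 came out 0.40 Å too long.

The carbon-nitrogen bond that breaks is the second distance to consider. The path shows C1-N3 measuring 1.45 Å at the reactant end of the path and C1-N3 measuring 1.90 Å at the transition state. The forecast of 2.10 Å for C1-N3 came out 0.20 Å too long. For the carbon-carbon bond that breaks, the calculation has C9-C7 measuring 1.51 Å at the reactant end of the path and C9-C7 measuring 2.10 Å at the transition state.

Distances alone leave the electronic description open. The charges are IAO charges and the bond orders are of Wiberg's kind, in the IAO basis, at B3LYP-D3(BJ)/def2-SVP. The saddle point carries an N3-C7 bond order of 0.80 at the transition state, a C9-C7 bond order of 0.36 and a C1-N3 bond order of 0.49. Between the two methylene ends stands a C1-C9 bond order of 1.33. The bond order of C1-N3 at the transition state, 0.49, is larger than that of C9-C7, 0.36.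

The charges can be read atom by atom. Nitrogen has -0.24 e on N3 at the reactant end of the path and -0.13 e on N3 at the transition state. The methylene carbon bonded to the acid group has -0.29 e on C9 at the reactant end of the path and -0.46 e on C9 at the transition state. The acid carbon has 0.53 e on C7 at the reactant end of the path and 0.56 e on C7 at the transition state.

Each bond order can also be set against the two ends of the path. There, N3-C7 has made 67% of its change in bond order, C9-C7 has made 62% of its change in bond order, and C1-N3 has made 51% of its change in bond order. On average the three forming and breaking bonds stand at 60% of their change in bond order, with a synchronicity of 0.93 at the transition state. Along the path the bonds change in one stage. Now the look of the transition state. The blind forecast that the transition state would be central does not hold: the transition state is late.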